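How high is the barrier of this step at each level of theory, and how far does each value stand from the one at the level of the optimisation?

In `C[CH:6]=[N+:7]=[N-:5].CC(=O)N=[C:2]=[S:4]>>CC(=O)/N=[C:2]1\[N:5]=[N:7][C@@H:6](C)[S:4]1`, C6 carries a methyl group and a hydrogen and is bonded to N7, while N5 is the end nitrogen of that chain. C2 stands between S4 and a nitrogen that bears the acetyl group. Two bonds form, C6-S4 and N5-C2, and these close a five-membered ring of C2, N5, N7, C6 and S4. C6-N7 drops to a single bond, and S4-C2 drops to a single bond. The nitrogen with the acetyl group stays outside the ring, double-bonded to C2.

The step drawn here, read from left to right, is a 1,3-dipolar cycloaddition of a diazo compound to an isothiocyanate. This way round at the carbon-sulfur double bond is one of several ways in which these two partners could add: at either double bond of the isothiocyanate group, and either way round at each; calculation alone does not settle which way such partners take in an experiment.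

At the saddle point the reacting atoms form a ring of five atoms. The saddle point and the minima on both sides were optimised at B3LYP-D3(BJ)/def2-SVP in the gas phase, and every other level here is a single point on those structures. What is the barrier at the level of the optimisation, what is the reaction energy, and what does each single point give for the two?

Energies are given in electronic energy at B3LYP-D3(BJ)/def2-SVP in the gas phase and a barrier is counted from the separated molecules, unless something else is named. The optimised structures give a 14.5 kcal/mol barrier at B3LYP-D3(BJ)/def2-SVP in the gas phase, in electronic energy, above the separated molecules. For the step as a whole the calculation has a reaction energy of -15.8 kcal/mol at B3LYP-D3(BJ)/def2-SVP in the gas phase, in electronic energy, between the separate, relaxed molecules of the two sides.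

The first single point leaves out the dispersion term. It comes to a 21.1 kcal/mol barrier at B3LYP/def2-SVP//B3LYP-D3(BJ)/def2-SVP in the gas phase, in electronic energy, above the separated molecules. The two sides of the step then stand at a reaction energy of -9.0 kcal/mol at B3LYP/def2-SVP//B3LYP-D3(BJ)/def2-SVP in the gas phase, in electronic energy, between the separate, relaxed molecules of the two sides. At B3LYP-D3(BJ)/def2-SVP, in electronic energy, the D3(BJ) dispersion term lowers the barrier, counted from the separated molecules, by 6.6 kcal/mol.

What happens when the dispersion term stays in and the basis set changes? This single point comes to a 15.8 kcal/mol barrier at B3LYP-D3(BJ)/def2-TZVP//B3LYP-D3(BJ)/def2-SVP in the gas phase, in electronic energy, above the separated molecules. For the whole step it yields a reaction energy of -14.9 kcal/mol at B3LYP-D3(BJ)/def2-TZVP//B3LYP-D3(BJ)/def2-SVP in the gas phase, in electronic energy, between the separate, relaxed molecules of the two sides. With B3LYP-D3(BJ)/def2-SVP as the reference, B3LYP-D3(BJ)/def2-TZVP//B3LYP-D3(BJ)/def2-SVP gives a barrier, counted from the separated molecules, that is 1.3 kcal/mol higher, in electronic energy in the gas phase.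

Two further levels use that same basis set with other functionals. The first of them gives a 13.9 kcal/mol barrier at PBE0-D3(BJ)/def2-TZVP//B3LYP-D3(BJ)/def2-SVP in the gas phase, in electronic energy, above the separated molecules. Its figure for the whole step is a reaction energy of -23.8 kcal/mol at PBE0-D3(BJ)/def2-TZVP//B3LYP-D3(BJ)/def2-SVP in the gas phase, in electronic energy, between the separate, relaxed molecules of the two sides. With B3LYP-D3(BJ)/def2-SVP as the reference, PBE0-D3(BJ)/def2-TZVP//B3LYP-D3(BJ)/def2-SVP moves the barrier, counted from the separated molecules, by no more than 0.6 kcal/mol, in electronic energy in the gas phase: the two values count as about the same.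

The second of them comes to a 16.3 kcal/mol barrier at ωB97M-V/def2-TZVP//B3LYP-D3(BJ)/def2-SVP in the gas phase, in electronic energy, above the separated molecules. Across the step it has a reaction energy of -23.9 kcal/mol at ωB97M-V/def2-TZVP//B3LYP-D3(BJ)/def2-SVP in the gas phase, in electronic energy, between the separate, relaxed molecules of the two sides. With B3LYP-D3(BJ)/def2-SVP as the reference, ωB97M-V/def2-TZVP//B3LYP-D3(BJ)/def2-SVP gives a barrier, counted from the separated molecules, that is 1.8 kcal/mol higher, in electronic energy in the gas phase.

The remaining level differs in both functional and basis set. Here the saddle point stands at a 15.1 kcal/mol barrier at M06-2X/6-31G(d)//B3LYP-D3(BJ)/def2-SVP in the gas phase, in electronic energy, above the separated molecules. The two sides of the step come out at a reaction energy of -24.0 kcal/mol at M06-2X/6-31G(d)//B3LYP-D3(BJ)/def2-SVP in the gas phase, in electronic energy, between the separate, relaxed molecules of the two sides. With B3LYP-D3(BJ)/def2-SVP as the reference, M06-2X/6-31G(d)//B3LYP-D3(BJ)/def2-SVP moves the barrier, counted from the separated molecules, by no more than 0.6 kcal/mol, in electronic energy in the gas phase: the two values count as about the same.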